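`FC(F)(F)c1cc[nH:5][c:8](=[O:3])c1.[OH2:2]`

I start with what is drawn. The ring carries a trifluoromethyl group on a carbon that is neither N5 nor C8. N5 bears H5. C8 is bonded to N5 and bears O3 through a double bond. The partner is one water molecule, with H2 on O2. The reaction as drawn is `FC(F)(F)c1cc[nH:5][c:8](=[O:3])c1.[OH2:2]>>FC(F)(F)c1cc[n:5][c:8]([OH:3])c1.[OH2:2]`.

The step drawn here, read from left to right, is a tautomerisation by a 1,3-proton shift over one relay molecule.

Now I read off the bonds. H5-N5 breaks and H5-O2 forms. O2-H2 breaks and O3-H2 forms. C8-O3 drops to a single bond. So water takes one hydrogen at its oxygen and hands over its own hydrogen to O3.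

One saddle point lies between these two ends. How high is it? What does that height become when I change the kind of energy? What does it become when I change the level on the same geometries? And where does the step lead?

I fix my convention now. Energies are given in electronic energy at ωB97M-V/def2-TZVP//B3LYP-D3(BJ)/ma-def2-SVP (with p functions on hydrogen) in a conductor-like polarizable continuum model of water and a barrier is counted from the separated molecules, unless something else is named; the geometries were optimised in that medium too. On that footing the calculation gives an 11.5 kcal/mol barrier at ωB97M-V/def2-TZVP//B3LYP-D3(BJ)/ma-def2-SVP (with p functions on hydrogen) in a conductor-like polarizable continuum model of water, in electronic energy, above the separated molecules. That is my starting number.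

I go through the kinds of energy in turn. Zero-point energy comes next, and I write down an 8.7 kcal/mol barrier at ωB97M-V/def2-TZVP//B3LYP-D3(BJ)/ma-def2-SVP (with p functions on hydrogen) in a conductor-like polarizable continuum model of water, in electronic energy with zero-point energy, above the separated molecules.

Enthalpy is the next kind. Here the calculation has a 7.4 kcal/mol barrier at ωB97M-V/def2-TZVP//B3LYP-D3(BJ)/ma-def2-SVP (with p functions on hydrogen) in a conductor-like polarizable continuum model of water, in enthalpy, above the separated molecules.

Then comes free energy, and I note an 18.3 kcal/mol barrier at ωB97M-V/def2-TZVP//B3LYP-D3(BJ)/ma-def2-SVP (with p functions on hydrogen) in a conductor-like polarizable continuum model of water, in free energy (harmonic, 1 atm), above the separated molecules.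

The treatment of low modes after Grimme places each vibration's entropy between that of a harmonic oscillator and that of a free rotor, nearer the rotor the softer the vibration, and it keeps zero-point energy and enthalpy harmonic. That treatment leaves me with an 18.6 kcal/mol barrier at ωB97M-V/def2-TZVP//B3LYP-D3(BJ)/ma-def2-SVP (with p functions on hydrogen) in a conductor-like polarizable continuum model of water, in free energy (low modes after Grimme, 1 atm), above the separated molecules.

The standard state is my last choice here. With harmonic free energy I note a 16.4 kcal/mol barrier at ωB97M-V/def2-TZVP//B3LYP-D3(BJ)/ma-def2-SVP (with p functions on hydrogen) in a conductor-like polarizable continuum model of water, in free energy (harmonic, 1 M), above the separated molecules. With the low modes after Grimme I note a 16.7 kcal/mol barrier at ωB97M-V/def2-TZVP//B3LYP-D3(BJ)/ma-def2-SVP (with p functions on hydrogen) in a conductor-like polarizable continuum model of water, in free energy (low modes after Grimme, 1 M), above the separated molecules.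

Now I keep the geometries and change the level. The barrier in electronic energy above the separated molecules in a conductor-like polarizable continuum model of water, always with the saddle point and the minima on both sides as optimised at B3LYP-D3(BJ)/ma-def2-SVP (with p functions on hydrogen), comes to 10.3 kcal/mol at B3LYP-D3(BJ)/ma-def2-SVP (with p functions on hydrogen), 10.8 kcal/mol at B3LYP-D3(BJ)/def2-TZVP, 8.4 kcal/mol at PBE0-D3(BJ)/def2-TZVP and 11.5 kcal/mol at ωB97M-V/def2-TZVP.

Where does the step lead? The path shows a 5.2 kcal/mol reaction energy at B3LYP-D3(BJ)/ma-def2-SVP (with p functions on hydrogen) in a conductor-like polarizable continuum model of water, in electronic energy, between the minima at the two ends of the path. The step ends with a 3.5 kcal/mol reaction energy at ωB97M-V/def2-TZVP//B3LYP-D3(BJ)/ma-def2-SVP (with p functions on hydrogen) in a conductor-like polarizable continuum model of water, in electronic energy, between the minima at the two ends of the path.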